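How do these two partners turn into the ring on the right of the drawing, and what does the path look like on the way there?

Let us read the drawing together, atom by atom: `C[N-:3][N+:4]#[C:9]C(F)(F)F.CC(=O)OCC[C:7]#[CH:8]>>CC(=O)OCC[c:7]1[c:9](C(F)(F)F)[n:4][n:3](C)[cH:8]1`. On the left stands a chain of three atoms, N3, N4 and C9. N3 bears a methyl group and the formal negative charge. N4, its neighbour, bears the formal positive charge and is joined to C9 by a triple bond. C9 bears the trifluoromethyl group. The second partner is an alkyne, with its triple bond between C7 and C8. C8 is the terminal carbon and bears one hydrogen. C7 bears a two-carbon chain that ends in the oxygen of an acetate ester.

Now look at the right-hand side. C9 is bonded to C7 there, and N3 is bonded to C8: these are the two bonds that form. The new ring holds five atoms: C7, C9, N4, N3 and C8. Every group stays on its atom: the methyl group on N3, the trifluoromethyl group on C9, the ester chain on C7 and the hydrogen on C8. The two carbons that carry groups, C9 and C7, are neighbours in the ring.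

The step drawn here, read from left to right, is a 1,3-dipolar cycloaddition of a nitrile imine to an alkyne.

That much comes from the drawing alone. Two conventions come with the numbers from here on. Barriers are counted from the complex of the two partners; unless something else is named they are given in electronic energy, in the gas phase, at B3LYP-D3(BJ)/def2-SVP. Bond orders are Wiberg bond orders in the IAO basis and charges are IAO charges.

Keep your eye on the two pairs of atoms that must become bonded, C9 with C7 and N3 with C8. 1% into the stretch of the path in which the bonds change, the electronic energy at B3LYP-D3(BJ)/def2-SVP in the gas phase stands at 7.2 kcal/mol above the complex of the two partners; C9-C7 is 2.58 Å long (bond order 0.07), N3-C8 is 2.63 Å long (0.07).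

How high is the barrier on this path? The calculation gives a 10.5 kcal/mol barrier in electronic energy above the complex of the two partners at B3LYP-D3(BJ)/def2-SVP in the gas phase. Beside it stands a 13.6 kcal/mol barrier in electronic energy above the complex of the two partners at ωB97M-V/def2-TZVP//B3LYP-D3(BJ)/def2-SVP in the gas phase.

Where on the path does the transition state lie? The transition state lies at 21% of the stretch of the path in which the bonds change.

And how far have the forming bonds come at the transition state? The two forming bonds have made 17% of their change in bond order at the transition state, on average: by that measure (under 40% early, over 60% late) it is early; where it lies on the way, in per cent of the stretch, is another measure. The path runs in one stage.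

Stay with the same four atoms, C9, C7, N3 and C8, and move on along the path. 49% into the stretch of the path in which the bonds change, the electronic energy at B3LYP-D3(BJ)/def2-SVP in the gas phase stands at 6.7 kcal/mol below the complex of the two partners; C9-C7 is 1.97 Å long (bond order 0.68), N3-C8 is 2.04 Å long (0.63). The point at 49% of that stretch is not the path's end: its energy stands 101.5 kcal/mol above the minimum at the product end of the path. The step as a whole has a -108.2 kcal/mol reaction energy in electronic energy between the minima at the two ends of the path at B3LYP-D3(BJ)/def2-SVP in the gas phase.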